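The diene `N#C/[CH:8]=[CH:7]\[CH:2]=[CH2:1]` carries a cyano group on C8, one end of its four-carbon chain; the other end, C1, is an unsubstituted methylene carbon, and C7 and C2 are the two inner carbons, each bearing one hydrogen. The dienophile `O=C[CH:4]=[CH2:3]`, acrolein, has a formyl group on C4, and its other alkene carbon, C3, is a methylene end. As drawn, the double bonds of the diene lie between C8 and C7 and between C2 and C1, and that of the dienophile lies between C4 and C3. The two molecules join across both ends of the diene; at the transition state the reacting atoms form a ring of six atoms, and this path is endo, with the formyl group as reference, and s-cis at that group. Two bonds form: C1-C4 forms at the unsubstituted end of the diene, and C8-C3 forms at its cyano-bearing end. C2-C7 rises to a double bond, while C1-C2, C7-C8 and C4-C3 each drop to a single bond. The product `N#C[C@@H:8]1[CH:7]=[CH:2][CH2:1][C@@H:4](C=O)[CH2:3]1` has a new ring of six carbons, with the cyano group on C8, the formyl group on C4, and C3 between them. 31 reactions that we have computed ourselves make up a card (a summary in numbers, counted over reactions of one class) of this reaction's class: each is, as drawn, a Diels-Alder reaction; without exception they pair a 1-substituted open-chain diene with a monosubstituted alkene; of each the card counts the path that puts the dienophile's carbonyl, cyano or nitro group on its double bond endo (under the diene, towards its two inner carbons) and places the carbon that bears it 1,3 to the diene's substituted carbon on the new ring. The setting: electronic energy, ωB97M-V/def2-TZVP//B3LYP-D3(BJ)/def2-SVP, the gas phase; a barrier is measured from the separated molecules. The card's barriers have a median of 18.5 kcal/mol; eight of ten lie between 14.6 kcal/mol and 22.4 kcal/mol. On its own members, one left out at a time, the card's estimate errs by 3.6 kcal/mol on the mean and stays within two kcal/mol for 10% of them. For this reaction, left out of the count, the card says 17.6 kcal/mol. This reaction's calculated barrier is 19.9 kcal/mol. That lies inside the span of the card's middle eight tenths. Estimate and calculation lie 2.3 kcal/mol apart, the estimate too low; on the mean the card errs by 3.6 kcal/mol, so this miss is the smaller. The card tells the two forming bonds by their length: in each of its reactions the shorter one and the longer one; at the saddle point, eight of ten of the card's reactions show the shorter forming bond (C8-C3 here) at 2.06 Å to 2.15 Å; estimate 2.11 Å, calculation 2.16 Å; eight of ten of the card's reactions show the longer forming bond (C1-C4 here) at 2.33 Å to 2.52 Å; estimate 2.42 Å, calculation 2.39 Å.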